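Note to self: start at the reactant end of the path, where nothing has moved yet and the ring is whole. The step as drawn: `O=[N+]([O-])c1cccc(-[n:4]2[c:9](=O)[o:2][c:3](-c3ccccc3)[n:8]2)c1>>O=[C:9]=[O:2].O=[N+]([O-])c1cccc([N-:4][N+:8]#[C:3]c2ccccc2)c1`. As drawn, from left to right, this step is a loss of carbon dioxide from a 1,3,4-oxadiazol-2(3H)-one to a nitrile imine.

The left side is one molecule built on a five-membered ring of two adjacent nitrogens, two carbons and one oxygen. Walking round it by labels: N4 is joined to C9, C9 to O2, O2 to C3, C3 to N8, and N8 back to N4. C9 is the carbonyl carbon, with an exocyclic oxygen on it by a double bond. C3 carries a phenyl group and is drawn with a double bond to N8. N8 carries no substituent; its two neighbours are C3 and N4. O2 likewise has just its two ring neighbours, C9 and C3. N4 carries the aryl group, a benzene ring with a nitro group meta to the point of attachment. The phenyl group on C3 is unsubstituted.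

The right side is two molecules. One is carbon dioxide, made of C9, O2 and the carbonyl oxygen. The other is an open chain: the aryl group on N4, then N8, then C3, then the phenyl group. N4 is drawn with a formal negative charge and N8 with a formal positive charge.

Now the bond account. Two bonds break, C3-O2 and N4-C9, and both are ring bonds. C3-O2 joins the ring oxygen to the carbon bearing the phenyl group. N4-C9 joins the nitrogen bearing the aryl group to the carbonyl carbon. Cutting both splits the ring into two fragments, the O2-C9 unit with its carbonyl oxygen on one side and the N4, N8, C3 chain on the other. C9-O2 rises to a double bond. C3-N8 is drawn double in the ring and triple in the open chain. The nitrogen-nitrogen bond and the bonds to the two aryl groups are drawn alike on both sides.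

A bond's progress is the share made of its change in Wiberg bond order from end to end of the path; the energies, electronic, in the gas phase, at B3LYP-D3(BJ)/def2-SVP, count from the minimum at the reactant end of the path. 52.4 kcal/mol up to the saddle point, +34.8 kcal/mol from end to end of the path. The saddle point has C3-O2 at 2.29 Å (bond order 0.15) and N4-C9 at 1.77 Å (bond order 0.52). On the mean the two breaking bonds have come 70% of their way at the saddle point; the 44 steps of its class computed alike show a median of 70%, eight of ten between 68% and 70%: this step lies at the upper edge of that span, within a point of its end. Halved at the median of their reaction energies, +37.1 kcal/mol, these steps show a median of 70% at the saddle points of the less uphill half and of 70% in the other half: within a point of each other: in this class the two halves do not part; this step is of the less uphill half. The 116 classes computed alike, cut in three by their median reaction energies: in the most downhill third (-107.7 kcal/mol to -31.9 kcal/mol) the classes' saddle points lie at a median of 27%, in the middle third at 40%, in the third at the uphill end (-6.0 kcal/mol to +37.8 kcal/mol) at 51%; this step's class, at +37.1 kcal/mol, is of the last third; for related steps textbooks know this direction, the more downhill the earlier the saddle point, as the Hammond postulate. Of every 100 steps of this step's class 98 have the bond in C3-O2's place further along at the saddle point, 0 the one in N4-C9's place, and in 2 the two are level or no call can be made; in this step C3-O2 is the further along. Within 2 points of the median of this step's class: there lie eight of ten or more of its steps, and so much a next step of the class has to allow for.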